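What the forecaster could see: the structures, which bonds change, the level, the medium and the question asked, and it could see no number of the calculation. The step as drawn is `CO[c:4]1[cH:2][cH:8]o[cH:5]1.Fc1c(F)c(F)c(C[CH:6]=[O:9])c(F)c1F>>CO[C:4]1=[CH:2][C@H:8]2O[C@@H:5]1[C@@H:6](Cc1c(F)c(F)c(F)c(F)c1F)[O:9]2`.

As drawn, from left to right, this step is a hetero-Diels-Alder reaction of a diene with a heterodienophile.

Partner A is `CO[c:4]1[cH:2][cH:8]o[cH:5]1`, which bears C2, C4, C5 and C8, and partner B is `[O:9]=[CH:6]Cc1c(F)c(F)c(F)c(F)c1F`, which bears C6 and O9. C5 and C8 are the two ring carbons bonded to the ring oxygen, and C4, which carries the methoxy group, is bonded to C5. C6 and O9 are the aldehyde group, and C6 is joined through a methylene to the pentafluorophenyl ring. Two bonds form, C5-C6 and C8-O9. C6-O9 drops to a single bond, C5-C4 and C2-C8 drop to single bonds, and C4-C2 rises to a double bond. This is the endo path, and the reacting atoms form a ring of six atoms at the transition state.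

The forecaster reasoned that the methoxy group would enrich the neighbouring carbon C5. It expected C5 to be the nucleophilic end and to bond to the electrophilic carbon C6. The forecaster reasoned that the fluorinated ring would make the aldehyde a somewhat better acceptor. It expected C8-O9 to close later, as charge relaxed. The forecaster pictured the carbon-carbon bond as well advanced at the transition state, and it pictured the carbon-oxygen bond as still long. On the barrier, the forecaster reasoned that the furan would be a reluctant diene because it would have to sacrifice ring stabilization, and that a simple aldehyde would be a weak partner. The forecaster thought the methoxy group and the fluorinated ring should ease this somewhat. It thought the barrier should stay up with no catalyst present. The forecaster reasoned that the driving force of the step would be small. It concluded that the transition state should lie neither very early nor very late, and that it should count as central.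

Now to the transition state itself. The optimised structure has a single imaginary frequency of 449i cm-1. The carbon-carbon contact comes out as C5-C6 at 1.85 Å at the transition state; the forecast of 2.05 Å for C5-C6 turned out 0.20 Å too long. On the oxygen side the calculation has C8-O9 at 2.07 Å; the forecast of 2.50 Å for C8-O9 turned out 0.43 Å too long. For scale, the path ends with C5-C6 at 1.57 Å at the product end of the path and C8-O9 at 1.45 Å.

Next, how far the bonds have come, where the charges are IAO charges and the bond orders are of Wiberg's kind, in the IAO basis, at B3LYP-D3(BJ)/def2-SVP. The two new bonds show C5-C6 with a bond order of 0.61 at the transition state and C8-O9 with a bond order of 0.33. Inside the old ring of partner A there are C4-C2 with a bond order of 1.47, C5-C4 with a bond order of 1.14 and C2-C8 with a bond order of 1.29. The carbonyl of partner B stands at C6-O9 with a bond order of 1.35. In terms of progress, C5-C6 has made 65% of its change in bond order, and C8-O9 has made 36% of its change in bond order. On average the two forming bonds stand at 50% of their change in bond order. On the position of the saddle point, the blind forecast that the transition state would be central holds: the transition state is central. C5-C6 is further along than C8-O9 at the transition state. Between the partners, partner A has given up 0.33 e of charge at the transition state, and partner B has taken up 0.33 e of charge at the transition state.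

Then the energies: here the level is M06-2X/def2-TZVP//B3LYP-D3(BJ)/def2-SVP in the gas phase, energies are told in electronic energy and a barrier is measured from the separated molecules, save where something else is named. Pulling the transition state apart into its two pieces gives the cost of deforming each, and the electronic distortion energy of partner A at B3LYP-D3(BJ)/def2-SVP in the gas phase, 27.8 kcal/mol, is larger than that of partner B, 23.4 kcal/mol. Against that cost stands an electronic interaction energy of -36.4 kcal/mol between the two distorted partners at the transition state at B3LYP-D3(BJ)/def2-SVP in the gas phase. For the step as a whole, the calculation has a reaction energy that comes to -4.3 kcal/mol between the separate, relaxed molecules of the two sides, in electronic energy at M06-2X/def2-TZVP//B3LYP-D3(BJ)/def2-SVP in the gas phase. A first figure for the climb is a barrier that comes to 14.7 kcal/mol above the separated molecules, in electronic energy at B3LYP-D3(BJ)/def2-SVP in the gas phase. The figure to keep is a barrier that comes to 19.1 kcal/mol above the separated molecules, in electronic energy at M06-2X/def2-TZVP//B3LYP-D3(BJ)/def2-SVP in the gas phase. The blind forecast of 24.0 kcal/mol for the barrier in electronic energy above the separated molecules at M06-2X/def2-TZVP//B3LYP-D3(BJ)/def2-SVP in the gas phase turned out 4.9 kcal/mol too high.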